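`CO[C@:9]12[CH:7]=[CH:8][C@H:6]([C:2](=O)[O:10]1)[C:4](C(F)(F)F)=[CH:5]2>>CO[c:9]1[cH:7][cH:8][cH:6][c:4](C(F)(F)F)[cH:5]1.O=[C:2]=[O:10]`

`O=[C:2]1[C@@H:6]2[CH:8]=[CH:7][C@:9](C(F)(F)F)([O:10]1)[CH:5]=[C:4]2C(F)(F)F>>O=[C:2]=[O:10].FC(F)(F)[c:9]1[cH:7][cH:8][cH:6][c:4](C(F)(F)F)[cH:5]1`

The pair shown is made of two reactions of a single class: each time, from left to right as drawn, a retro-Diels-Alder loss of carbon dioxide from the bicyclic adduct of a 2-pyrone and an alkyne.

In the methoxy member and in the trifluoromethyl member alike, the left-hand side is one molecule, a bicycle with C9 and C6 as its bridgeheads, and the right-hand side is two molecules: a substituted benzene and carbon dioxide. Three bridges join the bridgeheads: C7 and C8; C5 and C4; and O10 and C2, with C2 also carrying a carbonyl oxygen. A trifluoromethyl group stands on C4 in both members. The bonds C6-C2 and C9-O10 break. C2 and O10 stand on the right-hand side in carbon dioxide, where O10-C2 rises to a double bond. No pair of atoms is bonded on the right-hand side that was unbonded on the left-hand side. The six carbons C9, C7, C8, C6, C4 and C5 make up the benzene ring of the right-hand side: C6-C8, C6-C4, C7-C9 and C9-C5 gain double-bond character, and C8-C7 and C4-C5, drawn double on the left-hand side, become bonds of that ring. The one group that is changed stands on C9: methoxy in the methoxy member, trifluoromethyl in the trifluoromethyl member. On the left-hand side it sits on an atom whose bonds change, the bridgehead that holds O10. On the right-hand side it sits on that same atom, now a ring carbon, two ring bonds from C4 by way of C5.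

Reaction energies are ranked with their signs, the more negative being the lower, and not ranked at 1.0 kcal/mol or less apart; the level B3LYP-D3(BJ)/def2-SVP and the gas phase are common to the four reaction energies; a reaction energy is, for both members, the difference between the separate, relaxed molecules of the two sides, left-hand side subtracted from right-hand side; the four numbers rest on the structures optimised at B3LYP-D3(BJ)/def2-SVP, on which the harmonic frequencies are computed at the same level; free energy is meant at 298.15 K, with each molecule as an ideal gas at 1 atm; where one molecule becomes two, vibration is traded for the free motion of a further molecule, and the entropy so gained puts the reaction energy in free energy below the electronic one. In electronic energy the reaction energy of the methoxy member is -47.6 kcal/mol and that of the trifluoromethyl member -50.3 kcal/mol; the two differ by 2.7 kcal/mol, with the trifluoromethyl member the lower. The methoxy member's reaction energy in free energy amounts to -60.8 kcal/mol, the trifluoromethyl member's to -64.8 kcal/mol: the trifluoromethyl member is lower in reaction energy by 4.0 kcal/mol. On paper, the trifluoromethyl member's reaction forwards and the methoxy member's backwards add up to an exchange, whose energy is the trifluoromethyl member's reaction energy less the methoxy member's. On going from electronic energy to free energy the reaction energy of the methoxy member shifts by -13.2 kcal/mol, the one of the trifluoromethyl member by -14.5 kcal/mol; the difference reads -2.7 kcal/mol in electronic energy and -4.0 kcal/mol in free energy and so changes by 1.3 kcal/mol. From 247 reactions of this class 329 pairs were formed and counted: by size, reaction energies shift by 13.4 kcal/mol in the median and differences change by 0.4 kcal/mol; eight in ten differences change by no more than 0.8 kcal/mol; a lower member is named in electronic energy in 250 pairs; in free energy that member stays lower in 216, gives way in none, and the call is too close in 34; the pairs counted for the class include this pair. In the case of one more pair from this class, the difference in electronic energy serves as the estimate in free energy, to within 0.8 kcal/mol eight times out of ten; the lower member stays the lower in 216 of 250 pairs that can be ranked; a difference changes by 0.4 kcal/mol in the median, a reaction energy on its own shifts by 13.4 kcal/mol: at least twice as much; the accuracy of the harmonic treatment is not what these counts test. For this pair the rule is off by 1.3 kcal/mol, a miss outside the 0.8 kcal/mol that covers eight pairs in ten; in electronic energy as in free energy, the lower reaction energy belongs to the trifluoromethyl member.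

How often such an estimate holds was counted on some computed cases of the class; for further cases it may hold less often.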